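Look at the step as drawn: `C[S@@+:5]([CH2-:2])[CH2:7][CH:3](c1ccoc1)c1ccoc1>>C[S:5][CH3:2].c1cc([C:3](c2ccoc2)=[CH2:7])co1`. Which bonds have to be made, and which broken? H3-C2 forms, H3-C3 breaks, and C7-S5 breaks. As drawn, from left to right, this step is an alpha',beta elimination of a free sulfonium ylide over five centres, the ylide carbon taking the beta hydrogen, giving an alkene and a sulfide.

What is the molecule on the left, `[CH2-:2][S@+:5](C)[CH2:7][CH:3](c1ccoc1)c1ccoc1`? It is a sulfonium ylide: S5 carries a formal positive charge, C2 carries a formal negative charge, and the two atoms are bonded to each other. Three groups stand on S5: a methyl group, C2, which is a methylene end with two hydrogens, and C7. C7 is a methylene carbon that links S5 to C3. And C3? It bears H3 and two furan rings, each a five-membered ring with one oxygen. Each ring is attached through a ring carbon that has one carbon between it and the oxygen.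

What do you find on the right? Two neutral molecules, where the left side had one. Which atoms stand in which? S5, C2 and H3 are in the sulfide, C3 and C7 in the alkene. The sulfide, `C[S:5][CH3:2]`, is dimethyl sulfide: S5 has two bonds, one to a methyl group and one to C2, and C2, with the former H3 on it, is now a methyl group too. Neither S5 nor C2 has a formal charge here. The alkene is `[CH2:7]=[C:3](c1ccoc1)c1ccoc1`. C3-C7 rises to a double bond. C7 is now a terminal methylene carbon, and C3 bears the two furan rings and no hydrogen.

Reaction energies are differences between the separate, relaxed molecules of the two sides; the two levels differ in how the energy is computed, not in the structures: the geometries are those of B3LYP-D3(BJ)/def2-SVP; electronic energies in the gas phase are used throughout. From B3LYP/def2-SVP to B3LYP-D3(BJ)/def2-SVP this step's reaction energy goes from -47.4 kcal/mol to -38.4 kcal/mol: the reaction energy shifts by +9.0 kcal/mol. Over 50 counted steps of this class, shifts run from +5.0 kcal/mol to +9.6 kcal/mol in eight cases of ten, with a median of +7.3 kcal/mol; this step is among those counted and lies inside that span. On a further step of the class, its reaction energy at B3LYP/def2-SVP plus 7.3 kcal/mol stands for the one at B3LYP-D3(BJ)/def2-SVP, with a margin of 2.3 kcal/mol, as far as that span reaches from the median; the margin is on the shift between the two levels alone, not on how accurate either level is. Worked on this step, -47.4 kcal/mol plus 7.3 kcal/mol makes -40.1 kcal/mol, where B3LYP-D3(BJ)/def2-SVP gives -38.4 kcal/mol; the two values lie 1.7 kcal/mol apart, inside the margin.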